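Student: If I quote a barrier for the loss of water from `N[N:4]([CH2:5][OH:2])C(=O)O`, how far does the number move with the level of theory?

Tutor: Let us begin with the bonds. O2-H5 forms, C5-H5 breaks and C5-O2 breaks. With labels the starting molecule is `N[N:4](C(=O)O)[CH2:5][OH:2]`. C5 is the methylene carbon on N4, and it carries both the hydroxyl oxygen O2 and the hydrogen H5. So the hydrogen and the hydroxyl group that leave as water, `[OH2:2]`, come off one and the same carbon. What remains is `[H]/[C-:5]=[N+:4](\N)C(=O)O`, drawn with a negative formal charge on C5, a positive one on N4 and a double bond between them, where the reactant has a single bond. N4 keeps its amino group and its carboxylic acid group throughout.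

At the saddle point the reacting atoms form a ring of three atoms: C5, O2 and H5.

Now your question splits into several. How high is the climb to that ring? What does it cost to reach the products? And what does each other level make of the same step? We need a convention before any energy appears: the level is B3LYP-D3(BJ)/def2-SVP in the gas phase and the energies are given in electronic energy, unless something else is named; a barrier is counted from the minimum at the reactant end of the path.

For the climb the calculation gives a barrier of 70.8 kcal/mol in electronic energy above the minimum at the reactant end of the path at B3LYP-D3(BJ)/def2-SVP in the gas phase. For the step as a whole it gives a reaction energy of 59.7 kcal/mol in electronic energy between the minima at the two ends of the path at B3LYP-D3(BJ)/def2-SVP in the gas phase.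

Then we keep the structures and change the level, one functional at a time. We start with the same functional and basis set, taken without the dispersion term, and the calculation gives a barrier of 70.7 kcal/mol in electronic energy above the minimum at the reactant end of the path at B3LYP/def2-SVP//B3LYP-D3(BJ)/def2-SVP in the gas phase. Against our starting level, going from B3LYP-D3(BJ)/def2-SVP to B3LYP/def2-SVP//B3LYP-D3(BJ)/def2-SVP, in electronic energy in the gas phase, moves the barrier, counted from the minimum at the reactant end of the path, by 0.1 kcal/mol, which counts as about the same. The step as a whole comes out as a reaction energy of 59.2 kcal/mol in electronic energy between the minima at the two ends of the path at B3LYP/def2-SVP//B3LYP-D3(BJ)/def2-SVP in the gas phase.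

The next functional comes with another basis set, and the calculation gives a barrier of 77.3 kcal/mol in electronic energy above the minimum at the reactant end of the path at M06-2X/def2-TZVP//B3LYP-D3(BJ)/def2-SVP in the gas phase. Here going from B3LYP-D3(BJ)/def2-SVP to M06-2X/def2-TZVP//B3LYP-D3(BJ)/def2-SVP, in electronic energy in the gas phase, raises the barrier, counted from the minimum at the reactant end of the path, by 6.5 kcal/mol. Its value for the whole step is a reaction energy of 58.5 kcal/mol in electronic energy between the minima at the two ends of the path at M06-2X/def2-TZVP//B3LYP-D3(BJ)/def2-SVP in the gas phase.

The remaining functional uses that same basis set, and the calculation gives a barrier of 73.7 kcal/mol in electronic energy above the minimum at the reactant end of the path at ωB97M-V/def2-TZVP//B3LYP-D3(BJ)/def2-SVP in the gas phase. The step as a whole comes out as a reaction energy of 56.2 kcal/mol in electronic energy between the minima at the two ends of the path at ωB97M-V/def2-TZVP//B3LYP-D3(BJ)/def2-SVP in the gas phase. As for the barrier, going from B3LYP-D3(BJ)/def2-SVP to ωB97M-V/def2-TZVP//B3LYP-D3(BJ)/def2-SVP, in electronic energy in the gas phase, raises the barrier, counted from the minimum at the reactant end of the path, by 2.9 kcal/mol.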